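`COC(OC)/[C:8](=[CH:7]/[O:6][C:9](C)=O)[C:1](C)=[O:4]>>COC(OC)/[C:8]([CH:7]=[O:6])=[C:1](\C)[O:4][C:9](C)=O`

`C[Si](C)(C)O/[C:8](=[CH:7]/[O:6][C:9](C)=O)[C:1](C)=[O:4]>>C[Si](C)(C)O/[C:8]([CH:7]=[O:6])=[C:1](\C)[O:4][C:9](C)=O`

Read from left to right, both reactions drawn here are of one class: each is a 1,5-shift of an acyl group between the two oxygens of an enol ester of a 1,3-dicarbonyl compound.

The single change between the two structures stands on C8: the dimethoxymethyl member carries there a carbon bearing two methoxy groups and one hydrogen, the trimethylsiloxy member an oxygen bearing a silicon with three methyl groups. The rest of the two reactants is identical. In each, C8 is doubly bonded to C7, which bears one hydrogen and O6. O6 carries the acetyl group through its carbonyl carbon C9, and this is the enol ester. C8 is also bonded to C1, the carbonyl carbon of a methyl ketone, with O4 as its oxygen. In both reactions O4-C9 forms and O6-C9 breaks: the acetyl group changes from O6 to O4. In the same step, C7-O6 rises to a double bond, C8-C7 drops to a single bond, C1-C8 rises to a double bond and O4-C1 drops to a single bond. Neither O4-C9 nor O6-C9 ends on C8: each reacting oxygen lies two bonds away from it, O6 through C7 and O4 through C1. Each product is an enol acetate with its ester oxygen O4 on C1, which also bears the methyl group, and an aldehyde at C7, with the varied group still on C8.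

All barriers here are electronic energies from one level, B3LYP-D3(BJ)/def2-SVP; a gap is called only where it is larger than 1.0 kcal/mol; both media use one set of geometries, optimised in the gas phase; for either member a barrier is the height above the reactant at its lowest located minimum.

The dimethoxymethyl member's barrier stands at 13.2 kcal/mol and the trimethylsiloxy member's at 18.6 kcal/mol in the gas phase: the dimethoxymethyl member has the lower barrier, by 5.4 kcal/mol.

The dimethoxymethyl member comes to a barrier of 15.6 kcal/mol in a conductor-like polarizable continuum model of acetonitrile, the trimethylsiloxy member to one of 18.3 kcal/mol; between the two lies a gap of 2.7 kcal/mol, the dimethoxymethyl member being the lower.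

From the gas phase to the conductor-like model of acetonitrile the dimethoxymethyl member's barrier moves by +2.4 kcal/mol and the trimethylsiloxy member's by -0.3 kcal/mol; the trimethylsiloxy member's barrier less the dimethoxymethyl member's makes a gap of +5.4 kcal/mol before the change and of +2.7 kcal/mol after, a move of 2.7 kcal/mol.

Over 311 counted pairs, made of 235 reactions of this class, the median size of a barrier's move is 0.5 kcal/mol, that of a gap's move 0.3 kcal/mol; 0.8 kcal/mol or less is the move of eight gaps in ten; 175 of the pairs have a gap that is called in the gas phase: in the conductor-like model of acetonitrile the order is kept in 149 of these, turned round in none and too close to call in 26; this pair is one of those counted.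

Should a further pair of this class come up, take the gap in the gas phase as the estimate of the gap in the conductor-like model of acetonitrile, usually to within 0.8 kcal/mol; a single barrier moves further, though by less than twice as much: 0.5 kcal/mol in the median against 0.3 kcal/mol; these numbers leave aside how near the continuum model comes to the truth.

This pair's gap moves by 2.7 kcal/mol, beyond the allowance of 0.8 kcal/mol; the pair's order holds: the dimethoxymethyl member has the lower barrier in the gas phase and in the conductor-like model of acetonitrile.

How often such an estimate holds was counted on some computed cases of the class; for further cases it may hold less often.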